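Look at the left-hand side first, starting with `C1C[N+:2]([O-:7])=[CH:9]C1`. You see a ring of five atoms with N2 in it. O7 sits on N2, a double bond joins N2 to C9, and C9 carries one hydrogen. N2 bears a formal positive charge and O7 a formal negative one. What sits on the partner, `CC(=O)OCC[C:6]#[CH:4]`? There is a triple bond C6-C4, with a hydrogen on C4 and, on C6, a two-carbon chain that ends in the ester group.

Now read the right-hand side, `CC(=O)OCC[C:6]1=[CH:4][O:7][N:2]2CCC[C@H:9]21`. Which bonds have changed? C9-C6 is a new bond and O7-C4 is a new bond, so two bonds form. C9-N2 drops to a single bond, and C6-C4 is drawn as a double bond.

The step drawn here, read from left to right, is a 1,3-dipolar cycloaddition of a nitrone to an alkyne.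

Where does the geometry come from? The saddle point and the minima on both sides were optimised at B3LYP-D3(BJ)/def2-SVP in the gas phase. At the saddle point, C9, C6, C4, O7 and N2 form a ring of five atoms. Each other level you meet in this case is a single point on those geometries. How high is the barrier at each level, and how far apart do the levels stand?

Unless something else is named, an energy here is an electronic energy at B3LYP-D3(BJ)/def2-SVP in the gas phase and a barrier is counted from the separated molecules. For this step, the calculation finds a 7.1 kcal/mol barrier above the separated molecules, in electronic energy at B3LYP-D3(BJ)/def2-SVP in the gas phase. The first single point gives a 15.5 kcal/mol barrier above the separated molecules, in electronic energy at B3LYP/def2-SVP//B3LYP-D3(BJ)/def2-SVP in the gas phase. The second single point gives a 5.8 kcal/mol barrier above the separated molecules, in electronic energy at PBE0-D3(BJ)/def2-SVP//B3LYP-D3(BJ)/def2-SVP in the gas phase.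

And the two ends of the path? The optimised structures have a -49.5 kcal/mol reaction energy between the separate, relaxed molecules of the two sides, in electronic energy at B3LYP-D3(BJ)/def2-SVP in the gas phase. The first single point comes to a -40.1 kcal/mol reaction energy between the separate, relaxed molecules of the two sides, in electronic energy at B3LYP/def2-SVP//B3LYP-D3(BJ)/def2-SVP in the gas phase. The second comes to a -56.3 kcal/mol reaction energy between the separate, relaxed molecules of the two sides, in electronic energy at PBE0-D3(BJ)/def2-SVP//B3LYP-D3(BJ)/def2-SVP in the gas phase.

Now set the barriers against the geometry's own level. For the dispersion term, at B3LYP-D3(BJ)/def2-SVP, in electronic energy, the D3(BJ) dispersion term lowers the barrier, counted from the separated molecules, by 8.4 kcal/mol. And for the remaining level, going from B3LYP-D3(BJ)/def2-SVP to PBE0-D3(BJ)/def2-SVP//B3LYP-D3(BJ)/def2-SVP, in electronic energy in the gas phase, lowers the barrier, counted from the separated molecules, by 1.3 kcal/mol.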